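Look at the reactant with me, `C1COC([C@H:7]2C[CH:5]=[CH:4][CH:2]=[CH:9]2)O1`, and read off what is drawn. You see a six-membered carbon ring that carries a diene, C5 to C4 and C2 to C9, and a five-membered ring with two oxygen atoms hanging from C7. C7 is the saturated carbon next to C9, and it bears H7. Now look at the product, `C1COC([C:7]2=[CH:9][CH:2]=[CH:4][CH2:5]C2)O1`. Where has H7 gone? It sits on C5, the other end of the diene. So H7-C7 breaks and H7-C5 forms. C7-C9 rises to a double bond and C9-C2 drops to a single bond. C2-C4 rises to a double bond and C4-C5 drops to a single bond. The acetal ring stays on C7 and now stands on a double-bond carbon.

How high is the saddle point of this hydrogen shift, and how many correct answers does that question have? You need a convention before any energy: barriers are counted from the reactant at its lowest located minimum; unless something else is named they are given in electronic energy, in the gas phase, at ωB97M-V/def2-TZVP//B3LYP-D3(BJ)/def2-SVP. Under that convention the step has a barrier in electronic energy above the reactant at its lowest located minimum at ωB97M-V/def2-TZVP//B3LYP-D3(BJ)/def2-SVP in the gas phase that comes to 43.8 kcal/mol.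

What comes next on the way through the kinds of energy? With the vibrations at rest included, you find a barrier in electronic energy with zero-point energy above the reactant at its lowest located minimum at ωB97M-V/def2-TZVP//B3LYP-D3(BJ)/def2-SVP in the gas phase that comes to 40.4 kcal/mol. The thermal terms then lead to a barrier in enthalpy above the reactant at its lowest located minimum at ωB97M-V/def2-TZVP//B3LYP-D3(BJ)/def2-SVP in the gas phase that comes to 40.1 kcal/mol. The free energy of activation is the difference in free energy between the saddle point and the reactant, with the thermal and entropic terms of both included. For this shift the calculation returns a barrier in free energy (harmonic, 1 atm) above the reactant at its lowest located minimum at ωB97M-V/def2-TZVP//B3LYP-D3(BJ)/def2-SVP in the gas phase that comes to 40.5 kcal/mol. Does the treatment of the low modes matter here? Handled that way, the step shows a barrier in free energy (low modes after Grimme, 1 atm) above the reactant at its lowest located minimum at ωB97M-V/def2-TZVP//B3LYP-D3(BJ)/def2-SVP in the gas phase that comes to 40.5 kcal/mol. And the standard state? There you read a barrier in free energy (low modes after Grimme, 1 M) above the reactant at its lowest located minimum at ωB97M-V/def2-TZVP//B3LYP-D3(BJ)/def2-SVP in the gas phase that comes to 40.5 kcal/mol.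

Now hold the geometries and vary the level: keeping the structures of the saddle point and of the minima on both sides as B3LYP-D3(BJ)/def2-SVP gave them, the barrier in electronic energy above the reactant at its lowest located minimum in the gas phase is 41.8 kcal/mol at B3LYP-D3(BJ)/def2-SVP, 39.7 kcal/mol at PBE0-D3(BJ)/def2-SVP, 40.3 kcal/mol at PBE0-D3(BJ)/def2-TZVP, 43.2 kcal/mol at ωB97X-D/def2-SVP and 43.8 kcal/mol at ωB97M-V/def2-TZVP. Against the level of the geometry itself, in electronic energy in the gas phase, the change from B3LYP-D3(BJ)/def2-SVP to PBE0-D3(BJ)/def2-SVP//B3LYP-D3(BJ)/def2-SVP lowers the barrier, counted from the reactant at its lowest located minimum, by 2.0 kcal/mol. With the other basis, in electronic energy in the gas phase, the change from B3LYP-D3(BJ)/def2-SVP to PBE0-D3(BJ)/def2-TZVP//B3LYP-D3(BJ)/def2-SVP lowers the barrier, counted from the reactant at its lowest located minimum, by 1.5 kcal/mol. For the third functional, in electronic energy in the gas phase, the change from B3LYP-D3(BJ)/def2-SVP to ωB97X-D/def2-SVP//B3LYP-D3(BJ)/def2-SVP raises the barrier, counted from the reactant at its lowest located minimum, by 1.4 kcal/mol.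

What does a surrounding medium do? In the one case, going from the gas phase to a conductor-like polarizable continuum model of toluene at B3LYP-D3(BJ)/def2-SVP, in electronic energy, moves the barrier, counted from the reactant at its lowest located minimum, by 0.1 kcal/mol, which counts as about the same. In the other, going from the gas phase to a conductor-like polarizable continuum model of acetonitrile at B3LYP-D3(BJ)/def2-SVP, in electronic energy, moves the barrier, counted from the reactant at its lowest located minimum, by 0.1 kcal/mol, which counts as about the same.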